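`C/[N:1]=[N+:6](\C)[N-:3]C(=O)CC#N.C[C:4]#[CH:7]>>C[N:1]1[N:6](C)[N:3](C(=O)CC#N)[CH:7]=[C:4]1C`

`C/[N:1]=[N+:6](\C)[N-:3]C(=O)CC#N.N#CC[C:4]#[CH:7]>>C[N:1]1[N:6](C)[N:3](C(=O)CC#N)[CH:7]=[C:4]1CC#N`

The two reactions shown share their class: either one, taken from left to right as drawn, is a 1,3-dipolar cycloaddition of an azimine to an alkyne.

Both the methyl member and the cyanomethyl member have the same azimine on the left-hand side, a chain of three nitrogens, N1, N6 and N3. N1 and N6 each bear a methyl group, and N3 bears an acyl group with a cyano end; N6 carries the formal positive charge and N3 the formal negative one. Its partner in each member is a terminal alkyne, with C4 triple-bonded to C7 and a hydrogen on C7. The right-hand side of each reaction is one molecule, a five-membered ring of N1, N6, N3, C7 and C4, with no formal charges. That ring has two bonds that the left-hand side lacks: N1-C4 and N3-C7. N1-N6 is double on the left-hand side and single on the right-hand side, and C4-C7 is triple on the left-hand side and double on the right-hand side. The one group that differs stands directly on C4, an atom whose bonds change: the methyl member has a methyl group there, and the cyanomethyl member has a cyanomethyl group, attached through its methylene carbon, so that its cyano group lies one carbon away from C4. On the left-hand side this group is on the alkyne carbon C4; on the right-hand side it is on the ring carbon C4, bonded to N1 and C7.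

Reaction energies are ranked with their signs, the more negative being the lower, and not ranked at 1.0 kcal/mol or less apart; structures are not part of the comparison: reactants and products are those of B3LYP-D3(BJ)/def2-SVP, and so are the harmonic frequencies; one definition serves both members: right-hand side less left-hand side, taken between the separate, relaxed molecules of the two sides; the four reaction energies are computed at B3LYP-D3(BJ)/def2-SVP for the gas phase; zero-point correction means adding, for each molecule, the energy that its harmonic vibrations keep at absolute zero.

The methyl member has a reaction energy of -62.0 kcal/mol in electronic energy, the cyanomethyl member one of -64.6 kcal/mol; the two differ by 2.6 kcal/mol, with the cyanomethyl member the lower.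

For the reaction energy in the zero-point-corrected energy the calculation returns -57.6 kcal/mol for the methyl member and -60.4 kcal/mol for the cyanomethyl member, so that the cyanomethyl member lies 2.8 kcal/mol lower.

The difference, the cyanomethyl member's reaction energy less the methyl member's, is what a formal exchange would cost or give: the cyanomethyl member's reaction forwards together with the methyl member's backwards.

As the kind of energy changes, the methyl member's reaction energy shifts by +4.4 kcal/mol, the cyanomethyl member's by +4.2 kcal/mol; that takes the difference from -2.6 kcal/mol to -2.8 kcal/mol: a change of 0.2 kcal/mol.

From 377 reactions of this class 570 pairs were formed and counted: a reaction energy shifts by 4.0 kcal/mol in the median, a difference by 0.2 kcal/mol (sizes only); eight in ten differences change by 0.4 kcal/mol at most; of 447 pairs with a lower member in electronic energy, that member is still the lower in the zero-point-corrected energy in 431, the other one in none, and the call is too close in 16; that count includes this pair.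

Given a further pair from this class, no correction is applied: the difference in electronic energy is taken over in the zero-point-corrected energy, and eight times out of ten that misses by 0.4 kcal/mol or less; in 431 of the 447 ranked pairs the lower member stays the same; one reaction energy alone shifts by 4.0 kcal/mol in the median, at least double the 0.2 kcal/mol of a difference; what is measured is the change of the kind of energy, not the error of the harmonic treatment.

In this pair the difference changes by 0.2 kcal/mol, within the rule's 0.4 kcal/mol; and the cyanomethyl member keeps the lower reaction energy from electronic energy to the zero-point-corrected energy.

How often such an estimate holds was counted on some computed cases of the class; for further cases it may hold less often.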